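Start with what sits where: `c1ccc([C:1]2=[CH:9][CH:8]=[CH:5]C2)cc1.N#C[C:2]#[C:3]C#N>>N#C[C:2]1=[C:3](C#N)[C@:1]2(c3ccccc3)C[C@H:5]1[CH:8]=[CH:9]2`. C1 carries the phenyl group, C5 carries a hydrogen, and a methylene links the two in the five-membered ring. C2 and C3 each carry a cyano group. Two bonds form, C5-C2 and C1-C3. C5-C8 drops to a single bond, C9-C1 drops to a single bond, C2-C3 drops to a double bond, and C8-C9 rises to a double bond. At the transition state the reacting atoms form a ring of six atoms. As drawn, from left to right, this step is a Diels-Alder reaction with an alkyne as the dienophile.

What would you expect from the structures alone? The forecaster reasoned that the two cyano groups would make the alkyne strongly electron-poor. It thought that the phenyl group would raise the top filled orbital of the electron-rich ring and narrow the frontier gap. The forecaster also expected a cost at C1, where the phenyl group would lose conjugation. It argued that the linear alkyne would have to bend. And the overall change? The forecaster reasoned that trading three pi bonds for two new single bonds and one new alkene would release energy. It thought that the bicyclic product would give some of that back, but it still expected a net gain.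

Now, how high is the climb? To fix our terms, here the level is ωB97M-V/def2-TZVP//B3LYP-D3(BJ)/def2-SVP in the gas phase, energies are told in electronic energy and a barrier is measured from the separated molecules, save where something else is named. Counted that way, the calculation arrives at a barrier of 9.1 kcal/mol in electronic energy above the separated molecules at ωB97M-V/def2-TZVP//B3LYP-D3(BJ)/def2-SVP in the gas phase. The blind forecast of 11.0 kcal/mol for the barrier in electronic energy above the separated molecules at ωB97M-V/def2-TZVP//B3LYP-D3(BJ)/def2-SVP in the gas phase lies 1.9 kcal/mol over the calculated value and counts as a hit.

Now walk through the kinds of energy. The next entry is a barrier of 10.1 kcal/mol in electronic energy with zero-point energy above the separated molecules at ωB97M-V/def2-TZVP//B3LYP-D3(BJ)/def2-SVP in the gas phase. Enthalpy brings a barrier of 9.6 kcal/mol in enthalpy above the separated molecules at ωB97M-V/def2-TZVP//B3LYP-D3(BJ)/def2-SVP in the gas phase. For free energy you get a barrier of 21.6 kcal/mol in free energy (harmonic, 1 atm) above the separated molecules at ωB97M-V/def2-TZVP//B3LYP-D3(BJ)/def2-SVP in the gas phase. Treat the low modes differently and you have a barrier of 22.2 kcal/mol in free energy (low modes after Grimme, 1 atm) above the separated molecules at ωB97M-V/def2-TZVP//B3LYP-D3(BJ)/def2-SVP in the gas phase.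

What is a standard state? It is the fixed concentration at which every species is taken when a free energy is quoted, and for dissolved molecules that is the molar scale. On that scale you find a barrier of 19.7 kcal/mol in free energy (harmonic, 1 M) above the separated molecules at ωB97M-V/def2-TZVP//B3LYP-D3(BJ)/def2-SVP in the gas phase. With the low modes treated as before, the figure is a barrier of 20.3 kcal/mol in free energy (low modes after Grimme, 1 M) above the separated molecules at ωB97M-V/def2-TZVP//B3LYP-D3(BJ)/def2-SVP in the gas phase.

From where do you count? Here the calculation has a barrier of 15.0 kcal/mol in electronic energy above the complex of the two partners at ωB97M-V/def2-TZVP//B3LYP-D3(BJ)/def2-SVP in the gas phase. The free-energy counterpart is a barrier of 16.6 kcal/mol in free energy (low modes after Grimme, 1 M) above the complex of the two partners at ωB97M-V/def2-TZVP//B3LYP-D3(BJ)/def2-SVP in the gas phase. Counted from the complex of the two partners the barrier in electronic energy at B3LYP-D3(BJ)/def2-SVP in the gas phase is 8.3 kcal/mol higher than counted from the separated molecules. Keep basis-set superposition in mind: with a double-zeta basis, partners that sit close use each other's basis functions, so the complex and the saddle point both come out a few kcal/mol too low relative to the separated molecules.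

Where does the step lead? The path ends with a reaction energy of -36.7 kcal/mol in electronic energy between the minima at the two ends of the path at ωB97M-V/def2-TZVP//B3LYP-D3(BJ)/def2-SVP in the gas phase. The same pair of minima shows a reaction energy of -27.0 kcal/mol in electronic energy between the minima at the two ends of the path at B3LYP-D3(BJ)/def2-SVP in the gas phase. The separate molecules show a reaction energy of -42.6 kcal/mol in electronic energy between the separate, relaxed molecules of the two sides at ωB97M-V/def2-TZVP//B3LYP-D3(BJ)/def2-SVP in the gas phase. The blind forecast of -38.0 kcal/mol for the reaction energy in electronic energy between the separate, relaxed molecules of the two sides at ωB97M-V/def2-TZVP//B3LYP-D3(BJ)/def2-SVP in the gas phase lies 4.6 kcal/mol over the calculated value.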